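Which bonds have to be made and broken in `C/[N+:2]([CH2-:4])=[CH:7]/c1ccccc1.FC(F)(F)[C:9]#[CH:8]>>C[N:2]1[CH2:4][CH:8]=[C:9](C(F)(F)F)[C@H:7]1c1ccccc1`, and what stands at each reacting atom on the two sides? Two bonds have to be made, C7-C9 and C4-C8. What has to be broken is one bond each of two multiple bonds: C7-N2 drops to a single bond, and C9-C8, triple on the left, is double on the right. As drawn, from left to right, this step is a 1,3-dipolar cycloaddition of an azomethine ylide to an alkyne.

The ylide `[CH2-:4]/[N+:2](C)=[CH:7]\c1ccccc1` is a chain of three atoms, C4, N2 and C7, with a formal positive charge on N2 and a formal negative charge on C4. N2 also carries a methyl group. C4 is a methylene end with two hydrogens, and C7 bears one hydrogen and a phenyl ring. The alkyne `[CH:8]#[C:9]C(F)(F)F` has a hydrogen on its end carbon C8 and a trifluoromethyl group on C9.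

The product side holds one molecule, `C[N:2]1[CH2:4][CH:8]=[C:9](C(F)(F)F)[C@H:7]1c1ccccc1`, a ring of five atoms, one nitrogen and four carbons. Its formal charges are gone, and N2 is a neutral nitrogen bearing the methyl group. The new bonds join the phenyl-bearing end C7 to C9, the carbon with the trifluoromethyl group, and the methylene end C4 to C8, the carbon with the hydrogen. The phenyl ring and the trifluoromethyl group therefore stand on neighbouring ring atoms. C7 has four single bonds, to N2, C9, the phenyl ring and its hydrogen, and is a stereocentre with the configuration drawn in the product.

All energies are electronic energies in the gas phase; reaction energies are differences between the separate, relaxed molecules of the two sides; the geometries come from B3LYP-D3(BJ)/def2-SVP and stay the same at both levels. This step's reaction energy reads -87.8 kcal/mol at M06-2X/def2-TZVP and -93.8 kcal/mol at ωB97M-V/def2-TZVP; that is a shift of -6.0 kcal/mol. In this class, with 482 steps counted, shifts run from -6.7 kcal/mol to -4.3 kcal/mol in eight cases of ten, with a median of -5.5 kcal/mol; this step is among those counted and lies inside that span. With a further step of this class in hand, its reaction energy at M06-2X/def2-TZVP less 5.5 kcal/mol stands for the one at ωB97M-V/def2-TZVP, usually to within 1.2 kcal/mol (how far that span reaches from its median); what the margin covers is the shift's spread among the counted steps, not the error of either level. Applied to this step, the rule turns -87.8 kcal/mol into -93.3 kcal/mol (less 5.5 kcal/mol); the calculation at ωB97M-V/def2-TZVP has -93.8 kcal/mol; the difference, 0.5 kcal/mol, is inside the margin.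

How often such an estimate holds was counted on some computed cases of the class; for further cases it may hold less often.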